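`C1CC1[N+:6](=[CH2:9])[O-:5].N#CC[N:1]=[CH2:8]`

Two bonds have to be made, C9-C8 and O5-N1, and the drawing to check them against is `C1CC1[N+:6](=[CH2:9])[O-:5].N#CC[N:1]=[CH2:8]>>N#CC[N:1]1[O:5][N:6](C2CC2)[CH2:9][CH2:8]1`. Take nothing on trust: read the partners atom by atom. In `[CH2:9]=[N+:6]([O-:5])C1CC1`, N6 carries the cyclopropyl group, is doubly bonded to the methylene carbon C9 and singly bonded to O5; the formal positive charge stands on N6 and the formal negative charge on O5. The other partner, `[CH2:8]=[N:1]CC#N`, is an imine: N1 carries the cyanomethyl group and is doubly bonded to the methylene carbon C8. The product, `N#CC[N:1]1[CH2:8][CH2:9][N:6](C2CC2)[O:5]1`, contains a ring of five atoms. Going round it from N1, one meets O5, N6, C9 and C8, and then N1 again. The cyclopropyl group stays on N6 and the cyanomethyl group stays on N1. As drawn, C9-N6 drops to a single bond, and C8-N1 drops to a single bond.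

The step drawn here, read from left to right, is a 1,3-dipolar cycloaddition of a nitrone to an imine. This way round is computed here as a rival to the other one; whether partners of these two kinds take it in an experiment is not said here.

Before any distance or energy is trusted, the ground has to be fixed, and two conventions do that. Barriers are counted from the complex of the two partners; unless something else is named they are given in electronic energy, in the gas phase, at B3LYP-D3(BJ)/def2-SVP. By bond order is meant the Wiberg bond order in the IAO basis.

The pairs to watch are C9 with C8 and O5 with N1. How far apart does each pair stand at the first point worth inspecting? At 26% of the stretch of the path in which the bonds change the electronic energy at B3LYP-D3(BJ)/def2-SVP in the gas phase is 9.2 kcal/mol above the complex of the two partners, with C9-C8 at 2.35 Å (bond order 0.16), O5-N1 at 2.41 Å (0.10).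

The shape of the transition state for C9-C8 and O5-N1 is exo. Where on the way does that saddle point come? The transition state comes at 54% of the stretch of the path in which the bonds change. The climb to it comes out as a 17.8 kcal/mol barrier in electronic energy above the complex of the two partners at B3LYP-D3(BJ)/def2-SVP in the gas phase. Beside it stands a 22.8 kcal/mol barrier in electronic energy above the complex of the two partners at ωB97M-V/def2-TZVP//B3LYP-D3(BJ)/def2-SVP in the gas phase.

A height and a place on the path leave the bonds themselves unexamined. How far have C9-C8 and O5-N1 gone at that saddle point, counted in bond order? The two forming bonds have made 47% of their change in bond order at the transition state, on average: by that measure (under 40% early, over 60% late) it is central; where it lies on the way, in per cent of the stretch, is another measure.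

Does C9-C8 run in step with O5-N1, or does one of them trail? Along the path O5-N1 lags behind C9-C8. At which places does each of the two reach the middle of its change? C9-C8 reaches half of its change at 50% of the stretch of the path in which the bonds change, and O5-N1 reaches half of its change at 68% of that stretch. The path has a single stage.

One last check on the same two bonds: what lengths and bond orders stand at the point furthest along the stretch? At 99% of the stretch of the path in which the bonds change the electronic energy at B3LYP-D3(BJ)/def2-SVP in the gas phase is 11.5 kcal/mol above the complex of the two partners, with C9-C8 at 1.57 Å (bond order 0.95), O5-N1 at 1.65 Å (0.76). The calculation finds a reaction energy in electronic energy between the minima at the two ends of the path at B3LYP-D3(BJ)/def2-SVP in the gas phase that comes to 10.4 kcal/mol.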